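In `FC(F)(F)[C:9]([CH:4]=[CH2:2])=[CH2:3]` the trifluoromethyl group sits on C9, which is bonded to the methylene end C3; the other methylene end, C2, is bonded to C4, which carries one hydrogen. In the partner `C[C:7](C)=[CH:1][N+](=O)[O-]`, C7 carries two methyl groups, and C1 carries the nitro group and one hydrogen. Written out in full, the step is `FC(F)(F)[C:9]([CH:4]=[CH2:2])=[CH2:3].C[C:7](C)=[CH:1][N+](=O)[O-]>>C[C:7]1(C)[CH2:2][CH:4]=[C:9](C(F)(F)F)[CH2:3][C@@H:1]1[N+](=O)[O-]`.

The step drawn here, read from left to right, is a Diels-Alder reaction.

Two bonds form, C2-C7 and C3-C1. C4-C9 rises to a double bond, and C2-C4, C9-C3 and C7-C1 each drop to a single bond. The transition state is endo, with the nitro group as the reference group, and its reacting atoms form a ring of six.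

The forecaster reasoned that the trifluoromethyl group would pull electron density out of the diene. It reasoned that both partners would then be poor in electrons and that their orbital match would be weak. The forecaster thought that the two methyl groups on C7 would make the new quaternary carbon costly to form. It concluded that the dienophile would be sluggish. The forecaster expected the step to release energy as two pi bonds turned into two sigma bonds. It reasoned that the quaternary carbon and the weakened diene would trim that gain slightly.

The setting, unless another is named: electronic energy, ωB97M-V/def2-TZVP//B3LYP-D3(BJ)/def2-SVP, the gas phase, with a barrier measured from the separated molecules.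

On that footing the calculation finds a 20.8 kcal/mol barrier in electronic energy above the separated molecules at ωB97M-V/def2-TZVP//B3LYP-D3(BJ)/def2-SVP in the gas phase. The blind forecast of 26.0 kcal/mol for the barrier in electronic energy above the separated molecules at ωB97M-V/def2-TZVP//B3LYP-D3(BJ)/def2-SVP in the gas phase was 5.2 kcal/mol too high.

Now the bare electronic energy gives way to the other kinds. Next in line comes a 22.5 kcal/mol barrier in electronic energy with zero-point energy above the separated molecules at ωB97M-V/def2-TZVP//B3LYP-D3(BJ)/def2-SVP in the gas phase. Enthalpy gives a 21.7 kcal/mol barrier in enthalpy above the separated molecules at ωB97M-V/def2-TZVP//B3LYP-D3(BJ)/def2-SVP in the gas phase. Free energy with harmonic modes gives a 36.4 kcal/mol barrier in free energy (harmonic, 1 atm) above the separated molecules at ωB97M-V/def2-TZVP//B3LYP-D3(BJ)/def2-SVP in the gas phase.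

Grimme's treatment of low modes places each vibration's entropy between that of a harmonic oscillator and that of a free rotor, closer to the rotor the softer the vibration, while zero-point energy and enthalpy stay harmonic. With that treatment the climb comes out as a 37.1 kcal/mol barrier in free energy (low modes after Grimme, 1 atm) above the separated molecules at ωB97M-V/def2-TZVP//B3LYP-D3(BJ)/def2-SVP in the gas phase. A change of standard state then gives a 35.2 kcal/mol barrier in free energy (low modes after Grimme, 1 M) above the separated molecules at ωB97M-V/def2-TZVP//B3LYP-D3(BJ)/def2-SVP in the gas phase.

So far every count has begun at the separated molecules. The second starting point is the complex that the two partners form. From there the calculation has a 25.2 kcal/mol barrier in electronic energy above the complex of the two partners at ωB97M-V/def2-TZVP//B3LYP-D3(BJ)/def2-SVP in the gas phase. With Grimme's low modes the same start carries a 28.2 kcal/mol barrier in free energy (low modes after Grimme, 1 M) above the complex of the two partners at ωB97M-V/def2-TZVP//B3LYP-D3(BJ)/def2-SVP in the gas phase.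

The path ends with a reaction energy that comes to -46.3 kcal/mol in electronic energy between the minima at the two ends of the path at ωB97M-V/def2-TZVP//B3LYP-D3(BJ)/def2-SVP in the gas phase. The geometry method gives a reaction energy that comes to -42.8 kcal/mol in electronic energy between the minima at the two ends of the path at B3LYP-D3(BJ)/def2-SVP in the gas phase. The separate molecules give a reaction energy that comes to -50.7 kcal/mol in electronic energy between the separate, relaxed molecules of the two sides at ωB97M-V/def2-TZVP//B3LYP-D3(BJ)/def2-SVP in the gas phase. The blind forecast of -32.0 kcal/mol for the reaction energy in electronic energy between the separate, relaxed molecules of the two sides at ωB97M-V/def2-TZVP//B3LYP-D3(BJ)/def2-SVP in the gas phase was 18.7 kcal/mol too high.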